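`CC(=O)[N:8]=[S@:2](c1ccco1)[CH2:9][C:3](C)=[CH2:6]`

C6-N8 has to be made and C9-S2 has to be broken in this reaction: `CC(=O)[N:8]=[S@:2](c1ccco1)[CH2:9][C:3](C)=[CH2:6]>>CC(=O)[N:8]([CH2:6][C:3](C)=[CH2:9])[S:2]c1ccco1`. As drawn, from left to right, this step is a [2,3] rearrangement of an allyl sulfilimine to an N-allyl sulfenamide.

Start with the reactant as drawn. S2 carries the furan ring, N8 and the methylene carbon C9. N8 carries an acetyl group. C9 is joined to C3, C3 bears a methyl group, and C3 is joined by a double bond to the terminal methylene carbon C6. The atoms therefore run in a row: C6, C3, C9, S2, N8. The two ends of that row, C6 and N8, are the atoms that have to meet.

Now the product as drawn. N8 holds the acetyl group, S2 and C6. S2 keeps the furan ring and has lost C9. The allyl unit has swapped ends: C6 now stands as the methylene carbon on N8, and C9 stands as the terminal methylene carbon. C3-C9 rises to a double bond, and C6-C3 and S2-N8 each drop to a single bond. The methyl group stays on C3, and every other connection in the skeleton stays as drawn.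

Now for the figures: energies are given in electronic energy at B3LYP-D3(BJ)/def2-SVP in the gas phase and a barrier is counted from the minimum at the reactant end of the path, unless something else is named. For the bonds, by bond order is meant the Wiberg bond order in the IAO basis, by charge the IAO charge.

Where does the transition state lie? The transition state lies at 49% of the stretch of the path in which the bonds change. The pair to read at that saddle point is C6-N8 and C9-S2. 49% of the way along the stretch of the path in which the bonds change, the electronic energy at B3LYP-D3(BJ)/def2-SVP in the gas phase lies 12.7 kcal/mol above the minimum at the reactant end of the path; C6-N8 measures 2.31 Å (bond order 0.29), C9-S2 measures 2.54 Å (0.28).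

How high is the barrier? The calculation gives a 12.7 kcal/mol barrier at B3LYP-D3(BJ)/def2-SVP in the gas phase, in electronic energy, above the minimum at the reactant end of the path. Beside that figure stands a 23.1 kcal/mol barrier at ωB97M-V/def2-TZVP//B3LYP-D3(BJ)/def2-SVP in the gas phase, in electronic energy, above the minimum at the reactant end of the path.

Back to the saddle point: which of C6-N8 and C9-S2 has come further there? C9-S2 is further along than C6-N8 at the transition state. And how far have the bond changes come overall at this transition state? Judged by how far the bond changes have come at the transition state, 47% on average (under 40% early, over 60% late), the transition state is central; the per cent of the stretch says where it lies on the way, which is another measure.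

Do C6-N8 and C9-S2 change together, or one after the other? Along the path C9-S2 changes before C6-N8. And where along the stretch does each reach its midpoint? C9-S2 has made half of its change by 35% of the stretch of the path in which the bonds change, and C6-N8 has made half of its change by 65% of that stretch. Along the path the bonds change in one stage.

Further along, the atoms to look at are again C6 and N8, then C9 and S2. 100% of the way along the stretch of the path in which the bonds change, the electronic energy at B3LYP-D3(BJ)/def2-SVP in the gas phase lies 5.2 kcal/mol below the minimum at the reactant end of the path; C6-N8 measures 1.53 Å (bond order 0.91), C9-S2 measures 2.94 Å (0.02). The point at 100% of that stretch is not the path's end: its energy stands 24.6 kcal/mol above the minimum at the product end of the path. The step comes out at a -29.8 kcal/mol reaction energy at B3LYP-D3(BJ)/def2-SVP in the gas phase, in electronic energy, between the minima at the two ends of the path. Oxidised sulfur needs a larger basis than def2-SVP. B3LYP-D3(BJ)/def2-SVP puts this step's reaction energy too low: on the same geometries ωB97M-V/def2-TZVP gives -23.3 kcal/mol.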